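The question asks which bonds change in `FC(F)(F)[C:4]#[CH:6].c1ccc2c(c1)O[B:5]([Br:3])O2>>FC(F)(F)/[C:4](=[CH:6]/[B:5]1Oc2ccccc2O1)[Br:3]`, what stands at the reacting atoms, and what the calculation reports for the two sides of this step.

Two bonds have to be made, C6-B5 and C4-Br3, and one has to be broken, B5-Br3. As drawn, from left to right, this step is a haloboration of an alkyne, boron and the halogen adding to one side over four centres.

The left side holds two molecules. One is `[CH:6]#[C:4]C(F)(F)F`, trifluoropropyne, a terminal alkyne in which C4 carries the trifluoromethyl group and C6 carries one hydrogen. The other is `[Br:3][B:5]1Oc2ccccc2O1`, bromocatecholborane, in which B5 belongs to a five-membered ring with two oxygen atoms, that ring is fused to a benzene ring, and Br3 is the substituent on B5 outside the ring. The right side holds one molecule, `FC(F)(F)/[C:4]([Br:3])=[CH:6]/[B:5]1Oc2ccccc2O1`, an alkene with a bromine atom at one end and the boron ring at the other. C6-C4, a triple bond on the left, drops to a double bond on the right. Boron ends on the terminal carbon C6, and bromine ends on C4, the carbon with the trifluoromethyl group. B5 exchanges Br3 for C6 as its substituent outside the ring. The four atoms that change partners are B5, Br3, C4 and C6. As drawn, Br3 and B5 stand cis across the double bond, and the trifluoromethyl group stands trans to B5. None of the three molecules carries a formal charge.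

The geometries, the harmonic frequencies and the energies all come from one level, B3LYP-D3(BJ)/def2-SVP in the gas phase; each reaction energy is the difference between the separate, relaxed molecules of the two sides: what the product side has, less what the reactant side has; throughout this class two molecules become one; each species counts as an ideal gas at 1 atm, 298.15 K; what is called the entropy term is minus the temperature times the change of entropy: plus where entropy is lost, minus where it is gained. The electronic reaction energy of this step, -31.0 kcal/mol, becomes -17.3 kcal/mol in free energy: the correction amounts to +13.7 kcal/mol. By itself the entropy term is +11.4 kcal/mol: of two molecules' translation and rotation only one molecule's is left in the product; beside the entropy term stands +2.3 kcal/mol of zero-point energy and thermal enthalpy. Taking every class together, over 30,148 computed steps in which two molecules become one, none larger than 28 non-hydrogen atoms, the median correction is +18.1 kcal/mol, four in five from +16.0 kcal/mol to +19.8 kcal/mol; where no class is known, the rule by the count of molecules serves: add 18.1 kcal/mol to the electronic reaction energy and keep a margin of 2.1 kcal/mol. That margin comes from the classes counted, most of them cycloadditions, and does not hold for every class: many steps that join two molecules add only about 15 kcal/mol. Within the class, over 87 counted steps, the correction has its median at +13.9 kcal/mol; +12.8 kcal/mol to +15.1 kcal/mol holds four of five; this step's own correction lies inside that range. The class's own rule puts the reaction energy in free energy of a further step of the class at its electronic reaction energy plus 13.9 kcal/mol, margin 1.2 kcal/mol (how far that range reaches from its median: at least four in five of the counted steps stay within that margin); neither margin says how accurate a reaction energy is at this level: each measures the spread of the correction. On this step the rule by the count of molecules gives -12.9 kcal/mol against -17.3 kcal/mol computed: 4.4 kcal/mol apart, outside the count's margin of 2.1 kcal/mol. With the class known, -31.0 kcal/mol plus 13.9 kcal/mol comes to -17.1 kcal/mol, which leaves 0.2 kcal/mol to the computed -17.3 kcal/mol, inside the class's margin of 1.2 kcal/mol; of the two the class's rule lands nearer.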